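`C[C@H:6]1[CH:2]=[C:7](c2ccc(Br)cc2)[CH2:4][S:3]1(=O)=O`

Start with the ring as drawn: five atoms, S3, C4, C7, C2 and C6. S3 carries two oxygens, C6 carries a methyl group, C7 carries a bromophenyl group, and C4 is a plain methylene. The step: `C[C@H:6]1[CH:2]=[C:7](c2ccc(Br)cc2)[CH2:4][S:3]1(=O)=O>>C/[CH:6]=[CH:2]\[C:7](c1ccc(Br)cc1)=[CH2:4].O=[S:3]=O`.

The step drawn here, read from left to right, is a cheletropic loss of sulfur dioxide from a 3-sulfolene to a diene.

C6-S3 and C4-S3 break. C6-C2 and C7-C4 rise to double bonds, and C2-C7 drops to a single bond.

The forecaster expected the bromophenyl group to conjugate with the forming diene and to stabilise the transition state somewhat. It reasoned that the methyl group on C6 would have to rotate inward toward the departing fragment. That inward turn should add a penalty on top of the intrinsic cost, with bond breaking expected to be fairly advanced at the transition state.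

For the two ends of the step, the forecaster reasoned that two carbon-sulfur bonds would be traded for a conjugated diene and sulfur dioxide. It expected the fragmentation to stay uphill in electronic energy. Opening the ring and aryl conjugation should reduce the cost, while the cis methyl should raise the product slightly.

Now the calculation. What follows is electronic energy at ωB97M-V/def2-TZVP on geometries from B3LYP-D3(BJ)/def2-SVP in the gas phase wherever nothing else is named, with each barrier counted from the reactant at its lowest located minimum. The saddle point comes out with a 38.1 kcal/mol barrier in electronic energy above the reactant at its lowest located minimum at ωB97M-V/def2-TZVP//B3LYP-D3(BJ)/def2-SVP in the gas phase. The blind forecast of 38.0 kcal/mol for the barrier in electronic energy above the reactant at its lowest located minimum at ωB97M-V/def2-TZVP//B3LYP-D3(BJ)/def2-SVP in the gas phase was 0.1 kcal/mol too low, which counts as a hit.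

On to the other kinds of energy, one at a time. The next entry is a 35.9 kcal/mol barrier in electronic energy with zero-point energy above the reactant at its lowest located minimum at ωB97M-V/def2-TZVP//B3LYP-D3(BJ)/def2-SVP in the gas phase. After it comes a 36.3 kcal/mol barrier in enthalpy above the reactant at its lowest located minimum at ωB97M-V/def2-TZVP//B3LYP-D3(BJ)/def2-SVP in the gas phase. Then there is a 35.1 kcal/mol barrier in free energy (harmonic, 1 atm) above the reactant at its lowest located minimum at ωB97M-V/def2-TZVP//B3LYP-D3(BJ)/def2-SVP in the gas phase.

Note to self: the treatment of low modes after Grimme puts each vibration's entropy between that of a harmonic oscillator and that of a free rotor, closer to the rotor the softer the vibration, while zero-point energy and enthalpy stay harmonic.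

With that treatment the calculation has a 35.2 kcal/mol barrier in free energy (low modes after Grimme, 1 atm) above the reactant at its lowest located minimum at ωB97M-V/def2-TZVP//B3LYP-D3(BJ)/def2-SVP in the gas phase. Changing the standard state gives a 35.1 kcal/mol barrier in free energy (harmonic, 1 M) above the reactant at its lowest located minimum at ωB97M-V/def2-TZVP//B3LYP-D3(BJ)/def2-SVP in the gas phase and a 35.2 kcal/mol barrier in free energy (low modes after Grimme, 1 M) above the reactant at its lowest located minimum at ωB97M-V/def2-TZVP//B3LYP-D3(BJ)/def2-SVP in the gas phase.

Next question: what do other levels give on the same geometries? With the saddle point and the minima on both sides kept as optimised at B3LYP-D3(BJ)/def2-SVP, the barrier in electronic energy above the reactant at its lowest located minimum in the gas phase comes to 24.1 kcal/mol at B3LYP-D3(BJ)/def2-SVP, 26.7 kcal/mol at B3LYP-D3(BJ)/6-31G(d), 29.1 kcal/mol at B3LYP-D3(BJ)/def2-TZVP, 38.3 kcal/mol at ωB97X-D/def2-TZVP and 38.1 kcal/mol at ωB97M-V/def2-TZVP. Taken one at a time, going from B3LYP-D3(BJ)/def2-SVP to B3LYP-D3(BJ)/6-31G(d)//B3LYP-D3(BJ)/def2-SVP, in electronic energy in the gas phase, raises the barrier, counted from the reactant at its lowest located minimum, by 2.6 kcal/mol. Going from B3LYP-D3(BJ)/def2-SVP to B3LYP-D3(BJ)/def2-TZVP//B3LYP-D3(BJ)/def2-SVP, in electronic energy in the gas phase, raises the barrier, counted from the reactant at its lowest located minimum, by 5.0 kcal/mol. Going from B3LYP-D3(BJ)/def2-SVP to ωB97X-D/def2-TZVP//B3LYP-D3(BJ)/def2-SVP, in electronic energy in the gas phase, raises the barrier, counted from the reactant at its lowest located minimum, by 14.2 kcal/mol.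

Continuum solvent comes last. Going from the gas phase to a conductor-like polarizable continuum model of acetonitrile at B3LYP-D3(BJ)/def2-SVP, in electronic energy, raises the barrier, counted from the reactant at its lowest located minimum, by 1.6 kcal/mol, and going from the gas phase to the SMD (solvation model based on density) continuum model of acetonitrile at B3LYP-D3(BJ)/def2-SVP, in electronic energy, raises the barrier, counted from the reactant at its lowest located minimum, by 1.7 kcal/mol. Going from the gas phase to a conductor-like polarizable continuum model of toluene at B3LYP-D3(BJ)/def2-SVP, in electronic energy, moves the barrier, counted from the reactant at its lowest located minimum, by 0.9 kcal/mol, which counts as about the same, and going from the gas phase to the SMD (solvation model based on density) continuum model of toluene at B3LYP-D3(BJ)/def2-SVP, in electronic energy, moves the barrier, counted from the reactant at its lowest located minimum, by 0.9 kcal/mol, which counts as about the same.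

That leaves where the step leads. The path ends at a reaction energy in electronic energy between the minima at the two ends of the path at ωB97M-V/def2-TZVP//B3LYP-D3(BJ)/def2-SVP in the gas phase that comes to 15.1 kcal/mol. Beside it stands a reaction energy in electronic energy between the minima at the two ends of the path at B3LYP-D3(BJ)/def2-SVP in the gas phase that comes to 3.4 kcal/mol. The final entry is a reaction energy in electronic energy between the separate, relaxed molecules of the two sides at ωB97M-V/def2-TZVP//B3LYP-D3(BJ)/def2-SVP in the gas phase that comes to 20.4 kcal/mol. The blind forecast of 12.0 kcal/mol for the reaction energy in electronic energy between the separate, relaxed molecules of the two sides at ωB97M-V/def2-TZVP//B3LYP-D3(BJ)/def2-SVP in the gas phase was 8.4 kcal/mol too low.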